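Begin at the reactant end of the path, where every bond stands as it is drawn on the left of this scheme: `C[N:6]=[N+:7]=[N-:1].Fc1cc(F)cc([C:4]#[CH:5])c1>>C[n:6]1[n:7][n:1][cH:5][c:4]1-c1cc(F)cc(F)c1`. One molecule is `C[N:6]=[N+:7]=[N-:1]`, a chain of three nitrogen atoms, N6, N7 and N1, with a methyl group on N6. N7 carries the formal positive charge and N1 the formal negative charge. The other is `[CH:5]#[C:4]c1cc(F)cc(F)c1`, a molecule built around the triple bond C4-C5. C5 bears a hydrogen atom, and C4 is joined to a benzene ring with two fluorine atoms, each meta to C4. The step drawn here, read from left to right, is a 1,3-dipolar cycloaddition of an azide to an alkyne.

Now compare the two sides of the scheme. Two bonds form: N6-C4 and N1-C5. N6, the nitrogen with the methyl group, becomes bonded to C4, the carbon with the aryl ring; N1 becomes bonded to C5, the carbon with the hydrogen atom. The right side carries a new five-membered ring of three nitrogen atoms and two carbon atoms. Both C4-C5 and N7-N1 stand inside that new ring. The hydrogen atom on C5 stays on C5, and nothing leaves.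

To follow this step you need a convention for the numbers: energies are given in electronic energy at B3LYP-D3(BJ)/def2-SVP in the gas phase, unless something else is named, and a barrier is counted from the complex of the two partners. For the bonds, bond orders are Wiberg bond orders in the IAO basis and charges are IAO charges. The path has a single stage.

Walk along it now, with your eyes on two pairs of atoms, N6 with C4 and N1 with C5. How far apart do you find those pairs on the climb? 24% into the stretch of the path in which the bonds change, the electronic energy at B3LYP-D3(BJ)/def2-SVP in the gas phase stands at 18.7 kcal/mol above the complex of the two partners; N6-C4 is 2.29 Å long (bond order 0.20), N1-C5 is 2.19 Å long (0.26).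

Where does the transition state lie? The transition state lies at 30% of the stretch of the path in which the bonds change. How high is the climb to it? The computed answer is a barrier of 19.1 kcal/mol in electronic energy above the complex of the two partners at B3LYP-D3(BJ)/def2-SVP in the gas phase. Beside it stands a barrier of 23.0 kcal/mol in electronic energy above the complex of the two partners at ωB97M-V/def2-TZVP//B3LYP-D3(BJ)/def2-SVP in the gas phase. How much of their change in bond order have N6-C4 and N1-C5 made by then? The two forming bonds have made 22% of their change in bond order at the transition state, on average: by that measure (under 40% early, over 60% late) it is early; where it lies on the way, in per cent of the stretch, is another measure.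

Stay with N6-C4 and N1-C5, and move to a point on the other side of the transition state. How long are these two bonds there? 75% into the stretch of the path in which the bonds change, the electronic energy at B3LYP-D3(BJ)/def2-SVP in the gas phase stands at 21.7 kcal/mol below the complex of the two partners; N6-C4 is 1.77 Å long (bond order 0.85), N1-C5 is 1.55 Å long (1.06).

The point at 75% of that stretch is not the path's end: its energy stands 46.4 kcal/mol above the minimum at the product end of the path. The calculation finds a reaction energy of -68.1 kcal/mol in electronic energy between the minima at the two ends of the path at B3LYP-D3(BJ)/def2-SVP in the gas phase.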